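On the board we have `CO[C:1]([CH:9]=[CH2:8])=[CH2:6].C[C:7]#[C:2]C#N>>CO[C:1]1=[CH:9][CH2:8][C:2](C#N)=[C:7](C)[CH2:6]1`. Two bonds have to be made, C8-C2 and C6-C7. No bond is lost outright in the drawing. Around the new bonds, C1-C6 drops to a single bond, C8-C9 drops to a single bond, C9-C1 rises to a double bond, and the triple bond C2-C7 drops to a double bond. Let us read the partners atom by atom. C6 and C8 are the two methylene ends of `[CH2:8]=[CH:9][C:1](=[CH2:6])OC`, and C1 carries the methoxy group. C2 and C7 are the carbons of the carbon-carbon triple bond in `C[C:7]#[C:2]C#N`; C2 carries the cyano group and C7 the methyl group. The ring that closes in `CO[C:1]1=[CH:9][CH2:8][C:2](C#N)=[C:7](C)[CH2:6]1` has six atoms: C1, C9, C8, C2, C7 and C6. As drawn, from left to right, this step is a Diels-Alder reaction with an alkyne as the dienophile.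

At the saddle point the reacting atoms form a ring of six atoms. We take that saddle point and the minima on both sides as optimised at B3LYP-D3(BJ)/def2-SVP, and each further level on our list is a single point on those geometries. How high is the barrier, then, and how far does that number differ from one level to another? What energy lies between the two sides of the step? Unless something else is named, barriers are counted from the separated molecules and given in electronic energy, in the gas phase, at B3LYP-D3(BJ)/def2-SVP. For the saddle point the calculation finds a barrier that comes to 17.9 kcal/mol above the separated molecules, in electronic energy at B3LYP-D3(BJ)/def2-SVP in the gas phase. Between the two ends of the step lies a reaction energy of -63.9 kcal/mol between the separate, relaxed molecules of the two sides, in electronic energy at B3LYP-D3(BJ)/def2-SVP in the gas phase.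

We turn to the second level on our list. Here the saddle point has a barrier that comes to 16.3 kcal/mol above the separated molecules, in electronic energy at PBE0-D3(BJ)/def2-SVP//B3LYP-D3(BJ)/def2-SVP in the gas phase. The whole step comes with a reaction energy of -74.4 kcal/mol between the separate, relaxed molecules of the two sides, in electronic energy at PBE0-D3(BJ)/def2-SVP//B3LYP-D3(BJ)/def2-SVP in the gas phase. As for the shift, going from B3LYP-D3(BJ)/def2-SVP to PBE0-D3(BJ)/def2-SVP//B3LYP-D3(BJ)/def2-SVP, in electronic energy in the gas phase, lowers the barrier, counted from the separated molecules, by 1.6 kcal/mol.

Now for the two remaining names on the board, taken one after the other. The third level gives the saddle point a barrier that comes to 24.2 kcal/mol above the separated molecules, in electronic energy at ωB97M-V/def2-TZVP//B3LYP-D3(BJ)/def2-SVP in the gas phase. The step as a whole carries a reaction energy of -64.9 kcal/mol between the separate, relaxed molecules of the two sides, in electronic energy at ωB97M-V/def2-TZVP//B3LYP-D3(BJ)/def2-SVP in the gas phase. Once again we write down the shift: going from B3LYP-D3(BJ)/def2-SVP to ωB97M-V/def2-TZVP//B3LYP-D3(BJ)/def2-SVP, in electronic energy in the gas phase, raises the barrier, counted from the separated molecules, by 6.3 kcal/mol. The fourth level gives the saddle point a barrier that comes to 24.4 kcal/mol above the separated molecules, in electronic energy at ωB97X-D/def2-TZVP//B3LYP-D3(BJ)/def2-SVP in the gas phase. From one side of the step to the other we have a reaction energy of -64.8 kcal/mol between the separate, relaxed molecules of the two sides, in electronic energy at ωB97X-D/def2-TZVP//B3LYP-D3(BJ)/def2-SVP in the gas phase. Our list closes with the shift for this last name: going from B3LYP-D3(BJ)/def2-SVP to ωB97X-D/def2-TZVP//B3LYP-D3(BJ)/def2-SVP, in electronic energy in the gas phase, raises the barrier, counted from the separated molecules, by 6.5 kcal/mol.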